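Start with the groups on the two reacting carbons, as drawn: `[H]/N=[CH:6]/C(=C)C.[H]/N=[C:4](\C)[NH2:5]>>[H]/N=[CH:4]/C.[H]/N=[C:6](/C(=C)C)[NH2:5]`. A carbon-hydrogen bond forms, a carbon-nitrogen bond forms, a carbon-hydrogen bond breaks and a carbon-nitrogen bond breaks: this step and the other members of its class, steps that start from two molecules, taken from a public data set and computed anew, share this pattern of bonds. Membership goes by the changing bonds and by which of them share an atom, not by what else the molecules bear; the largest member has 9 non-hydrogen atoms. The left-hand molecule with the hydrogen H6 is an imine. Its reacting carbon, C6, carries a double bond to a nitrogen that bears its own hydrogen, then H6, then an isopropenyl group, whose attached carbon bears a methyl group and a double bond to a methylene end. The partner is an amidine. Its reacting carbon, C4, carries a double bond to a nitrogen with its own hydrogen, then a methyl group, then the amino group with nitrogen N5. C4 bears two nitrogen atoms and C6 bears one. H6 is the one hydrogen on either reacting carbon. Two pairs of bonds change in the same step: C6-H6 breaks and C4-H6 forms, while C4-N5 breaks and N5-C6 forms. At the saddle point the reacting atoms C4, H6, C6 and N5 form a ring of four atoms. The new imine has the former H6 on C4 beside the methyl group, and the new amidine has the amino group on C6 beside the isopropenyl group. Gas phase, electronic energies, barriers from the separated molecules; the geometries come from B3LYP-D3(BJ)/def2-SVP. The barrier of this step: 81.7 kcal/mol at B3LYP/def2-SVP; 73.4 kcal/mol at B3LYP-D3(BJ)/def2-SVP; the move, -8.3 kcal/mol. The 60 steps of its class computed alike show -6.4 kcal/mol in the median for that change, eight of ten between -8.8 kcal/mol and -4.9 kcal/mol: this step lies inside that span. For a next step computed alike expect the barrier at B3LYP-D3(BJ)/def2-SVP within 2.4 kcal/mol of its barrier at B3LYP/def2-SVP plus the class's median: in the class itself that held for eight of ten or more of the steps. Taken as it is, this step's barrier at B3LYP/def2-SVP misses the one at B3LYP-D3(BJ)/def2-SVP by 8.3 kcal/mol; with the median added it reads 75.3 kcal/mol and misses by 1.9 kcal/mol: within the allowance. This step is itself among the 60 steps counted.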